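The reaction as drawn is `CCC(=O)[C:2]1=[CH:9][CH2:7][S:1](=O)(=O)[C:8]1(C)C>>CCC(=O)[C:2]([CH:9]=[CH2:7])=[C:8](C)C.O=[S:1]=O`. The reactant on the left is a five-membered ring with a sulfonyl group as one of its members. S1 carries two oxygens and is bonded to two carbons: C7, a methylene carbon, and C8, which bears two methyl groups. C8 is bonded to C2, which bears the propanoyl group and is joined by a double bond to C9, the neighbour of C7. C7-S1 and C8-S1 both break, and S1 leaves with its two oxygens as sulfur dioxide. C9-C2 drops to a single bond, while C7-C9 and C2-C8 each rise to a double bond. The step drawn here, read from left to right, is a cheletropic loss of sulfur dioxide from a 3-sulfolene to a diene.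

How high is the saddle point of this step? And which number is meant by its barrier, once the kind of energy or the method is changed on the same structures?

Here the level is ωB97M-V/def2-TZVP//B3LYP-D3(BJ)/def2-SVP in the gas phase, energies are told in electronic energy and a barrier is measured from the reactant at its lowest located minimum, save where something else is named. The step has a barrier that comes to 38.4 kcal/mol in electronic energy above the reactant at its lowest located minimum at ωB97M-V/def2-TZVP//B3LYP-D3(BJ)/def2-SVP in the gas phase.

The first correction is the zero-point term, and with it the step shows a barrier that comes to 36.3 kcal/mol in electronic energy with zero-point energy above the reactant at its lowest located minimum at ωB97M-V/def2-TZVP//B3LYP-D3(BJ)/def2-SVP in the gas phase. The next kind of energy brings a barrier that comes to 36.7 kcal/mol in enthalpy above the reactant at its lowest located minimum at ωB97M-V/def2-TZVP//B3LYP-D3(BJ)/def2-SVP in the gas phase. Then comes a barrier that comes to 35.3 kcal/mol in free energy (harmonic, 1 atm) above the reactant at its lowest located minimum at ωB97M-V/def2-TZVP//B3LYP-D3(BJ)/def2-SVP in the gas phase. A separate treatment of the soft vibrations gives a barrier that comes to 35.6 kcal/mol in free energy (low modes after Grimme, 1 atm) above the reactant at its lowest located minimum at ωB97M-V/def2-TZVP//B3LYP-D3(BJ)/def2-SVP in the gas phase. The standard state of a free energy for a dissolved species fixes the concentration to which that free energy refers. On that footing the calculation has a barrier that comes to 35.3 kcal/mol in free energy (harmonic, 1 M) above the reactant at its lowest located minimum at ωB97M-V/def2-TZVP//B3LYP-D3(BJ)/def2-SVP in the gas phase. The companion figure is a barrier that comes to 35.6 kcal/mol in free energy (low modes after Grimme, 1 M) above the reactant at its lowest located minimum at ωB97M-V/def2-TZVP//B3LYP-D3(BJ)/def2-SVP in the gas phase.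

The same comparison can be made at the level that supplied the geometries. For the zero-point term, at B3LYP-D3(BJ)/def2-SVP in the gas phase, electronic energy with zero-point energy in place of electronic energy lowers the barrier, counted from the reactant at its lowest located minimum, by 2.1 kcal/mol. For the thermal terms, at B3LYP-D3(BJ)/def2-SVP in the gas phase, enthalpy in place of electronic energy lowers the barrier, counted from the reactant at its lowest located minimum, by 1.7 kcal/mol. For the free energy, at B3LYP-D3(BJ)/def2-SVP in the gas phase, free energy (harmonic, 1 M) in place of electronic energy lowers the barrier, counted from the reactant at its lowest located minimum, by 3.1 kcal/mol.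

What happens when the structures stay and the method changes? Level after level on the same structures (the saddle point and the minima on both sides, from B3LYP-D3(BJ)/def2-SVP), the barrier in electronic energy above the reactant at its lowest located minimum in the gas phase reads 24.5 kcal/mol at B3LYP-D3(BJ)/def2-SVP, 36.0 kcal/mol at M06-2X/def2-TZVP, 36.4 kcal/mol at PBE0-D3(BJ)/def2-TZVP, 34.6 kcal/mol at ωB97X-D/6-311+G(d,p) and 38.4 kcal/mol at ωB97M-V/def2-TZVP. Taken against the geometry's own level, from B3LYP-D3(BJ)/def2-SVP to M06-2X/def2-TZVP//B3LYP-D3(BJ)/def2-SVP the barrier, counted from the reactant at its lowest located minimum, rises by 11.5 kcal/mol; both barriers are in electronic energy in the gas phase. In a second pair, from B3LYP-D3(BJ)/def2-SVP to PBE0-D3(BJ)/def2-TZVP//B3LYP-D3(BJ)/def2-SVP the barrier, counted from the reactant at its lowest located minimum, rises by 11.9 kcal/mol; both barriers are in electronic energy in the gas phase. In a third pair, from B3LYP-D3(BJ)/def2-SVP to ωB97X-D/6-311+G(d,p)//B3LYP-D3(BJ)/def2-SVP the barrier, counted from the reactant at its lowest located minimum, rises by 10.1 kcal/mol; both barriers are in electronic energy in the gas phase.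

The step carries a reaction energy of 3.7 kcal/mol in electronic energy between the minima at the two ends of the path at B3LYP-D3(BJ)/def2-SVP in the gas phase. The path closes with a reaction energy of 16.1 kcal/mol in electronic energy between the minima at the two ends of the path at ωB97M-V/def2-TZVP//B3LYP-D3(BJ)/def2-SVP in the gas phase.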